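`C[C:2]1=[CH:3][CH2:1][O:7][S@@:6](=O)[CH2:4]1>>C[C:2]([CH:3]=[CH2:1])=[CH2:4].O=[S:6]=[O:7]`

`O=[S@@:6]1[CH2:4][CH:2]=[CH:3][CH2:1][O:7]1>>O=[S:6]=[O:7].[CH2:4]=[CH:2][CH:3]=[CH2:1]`

The pair shown is made of two reactions of a single class: each time, from left to right as drawn, a retro-hetero-Diels-Alder loss of sulfur dioxide from a sultine to a diene.

Both the methyl member and the hydrogen member have one molecule on the left-hand side, a six-membered ring of C2, C3, C1, O7, S6 and C4 with a double bond between C2 and C3. Both have two molecules on the right-hand side, a diene and sulfur dioxide. The same bonds change in each reaction. C4-S6 and C1-O7 break, and the ring is gone. C4-C2 and C3-C1 each rise to a double bond, and C2-C3 drops to a single bond, giving the chain C4, C2, C3, C1 of the diene. O7-S6 rises to a double bond in sulfur dioxide. The one changed group stands on C2: a methyl group in the methyl member, a hydrogen atom in the hydrogen member. On the left-hand side, C2 is a ring atom whose bonds change, and it is bonded to C4, which loses its bond to S6. On the right-hand side, the group stays on C2, an inner carbon of the diene.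

The structures of reactants and products were optimised once, at B3LYP-D3(BJ)/def2-SVP, and both levels use them; a difference of 1.0 kcal/mol or less is too close to call; above that, the lower reaction energy is the more negative or less positive one; both reaction energies are defined alike: the difference between the separate, relaxed molecules of the two sides, with the left-hand side subtracted; the reaction energies compared are electronic ones, for the gas phase.

For the reaction energy at B3LYP-D3(BJ)/def2-SVP the calculation returns 15.4 kcal/mol for the methyl member and 14.4 kcal/mol for the hydrogen member: too close to call, the difference being 1.0 kcal/mol.

At B3LYP-D3(BJ)/def2-TZVP, 5.4 kcal/mol is computed as the reaction energy of the methyl member, 4.3 kcal/mol as that of the hydrogen member; the two differ by 1.1 kcal/mol, with the hydrogen member the lower.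

Run the hydrogen member's reaction forwards and the methyl member's backwards, on paper: the energy of that exchange is the hydrogen member's reaction energy less the methyl member's.

The methyl member's reaction energy shifts by -10.0 kcal/mol between B3LYP-D3(BJ)/def2-SVP and B3LYP-D3(BJ)/def2-TZVP; the hydrogen member's shifts by -10.1 kcal/mol; that takes the difference from -1.0 kcal/mol to -1.1 kcal/mol: a change of 0.1 kcal/mol.

From 221 reactions of this class 240 pairs were formed and counted: 0.2 kcal/mol is the median size of a difference's change, 10.9 kcal/mol that of a reaction energy's shift; in eight pairs out of ten the change is 0.6 kcal/mol or less; a lower member is named at B3LYP-D3(BJ)/def2-SVP in 132 pairs; at B3LYP-D3(BJ)/def2-TZVP that member stays lower in 117, gives way in none, and the call is too close in 15; the pairs counted for the class include this pair.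

In the case of one more pair from this class, take the difference as it stands at B3LYP-D3(BJ)/def2-SVP and use that value at B3LYP-D3(BJ)/def2-TZVP: eight pairs out of ten stay within 0.6 kcal/mol; in 117 of the 132 ranked pairs the lower member stays the same; one reaction energy alone shifts by 10.9 kcal/mol in the median, at least double the 0.2 kcal/mol of a difference; what is measured is the change of level, not the error of either level.

This pair's own difference changes by 0.1 kcal/mol between the two settings, within the rule's 0.6 kcal/mol; at B3LYP-D3(BJ)/def2-SVP no lower member can be named, while at B3LYP-D3(BJ)/def2-TZVP the hydrogen member lies lower.

How often such an estimate holds was counted on some computed cases of the class; for further cases it may hold less often.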